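Notes to self, groups at the reacting atoms first, read straight off the drawing: `C/[N:1]=[C:6](\C)[O:5][c:3]1ccccc1C(=O)C(F)(F)F>>C[N:1]([C:6](C)=[O:5])[c:3]1ccccc1C(=O)C(F)(F)F`. As drawn, from left to right, this step is a Chapman rearrangement.

Start at N1 in the reactant. It carries a methyl group and a double bond to C6. C6 carries its own methyl group and O5, and O5 links C6 to C3, a carbon of the benzene ring. The reactant is therefore an aryl imidate, and it is the only molecule on the left: no partner and no reagent is drawn.

Next, the neighbourhood of C3. The ring carbon right beside C3 carries a ketone, and the other substituent on that ketone is a trifluoromethyl group. The benzene ring has six carbons, four of them bearing hydrogen. The remaining two are the ones with the substituents.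

Which bonds change? Four, all among N1, C3, O5 and C6. C3-O5 breaks. C3-N1 forms. O5-C6 rises to a double bond. C6-N1 drops to a single bond. C3 keeps both of its ring neighbours and exchanges its oxygen for a nitrogen. The ketone, the trifluoromethyl group, both methyl groups and the ring hydrogens appear unchanged on the two sides of the arrow, and reactant and product are isomers.

New in the product is an amide: N1 now bears three carbons, namely its methyl group, C3 and C6, and O5 is a carbonyl oxygen bonded to C6 alone. The ring now carries this amide nitrogen beside the ketone.

In this class one molecule passes through the saddle point; level, geometries and harmonic frequencies: B3LYP-D3(BJ)/def2-SVP; an ideal gas, 298.15 K, 1 atm; barriers count from the reactant at its lowest located minimum. From electronic to Gibbs free energy a barrier adds three changes: zero-point energy, thermal enthalpy, and entropy times minus the temperature. In electronic energy 30.2 kcal/mol, in free energy 30.1 kcal/mol: this reaction's correction comes to -0.1 kcal/mol. Four in five of 127 counted reactions of the class show a correction from -1.7 kcal/mol to -0.5 kcal/mol, median -1.0 kcal/mol; here it lies over that range. What to try on a further reaction of the class: take off 1.0 kcal/mol, allow a margin of 0.7 kcal/mol; at least four cases in five stayed inside that. Here: 30.2 kcal/mol less 1.0 kcal/mol leaves 29.2 kcal/mol, against 30.1 kcal/mol computed: 0.9 kcal/mol apart, outside the margin.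

How often such an estimate holds was counted on some computed cases of the class; for further cases it may hold less often.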